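`CN(C)C(=O)[C@@H]1C[C@:6]2(C)[N:4]=[CH:1][C@H:8]1[N:7]=[N:3]2`

We begin with the bonds in play, C6-N3 and N7-C8, and with the reaction as drawn: `CN(C)C(=O)[C@@H]1C[C@:6]2(C)[N:4]=[CH:1][C@H:8]1[N:7]=[N:3]2>>CN(C)C(=O)[C@@H]1C[C:6](C)=[N:4][CH:1]=[CH:8]1.[N:7]#[N:3]`. Let us read the left side slowly. C6 and C8 are the two bridgeheads of a bicycle, and C6 also carries a methyl group. Three bridges run between them: one through N3 and N7, one through N4 and C1, and one through a methylene and the carbon that bears the dimethylamide group.

Now the right side. C6-N3 and N7-C8 both break, and N3 and N7 leave as dinitrogen. Nothing has to be joined between atoms that start apart. N3-N7 is drawn double on the left and triple on the right. C6-N4 rises to a double bond. C8-C1 rises to a double bond. C1-N4 drops to a single bond. The organic product keeps one six-membered ring.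

As drawn, from left to right, this step is a retro-Diels-Alder loss of dinitrogen from the bicyclic adduct of an azine and an alkene.

So what stands open? How high is the saddle point on the way to those products? And when we say "the barrier", do we mean a single number, or does the number move as we vary the method and the surroundings?

To put a height on the board, we fix a convention: what follows is electronic energy at ωB97M-V/def2-TZVP on geometries from B3LYP-D3(BJ)/def2-SVP in the gas phase wherever nothing else is named, with each barrier counted from the reactant at its lowest located minimum. In the calculation, the step has a 12.0 kcal/mol barrier in electronic energy above the reactant at its lowest located minimum at ωB97M-V/def2-TZVP//B3LYP-D3(BJ)/def2-SVP in the gas phase.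

Let us keep the structures exactly as they are and vary only the method that prices them. What happens to the height? On the geometries optimised at B3LYP-D3(BJ)/def2-SVP, the saddle point's and those of the minima on both sides, the barrier in electronic energy above the reactant at its lowest located minimum in the gas phase comes to 7.9 kcal/mol at B3LYP-D3(BJ)/def2-SVP, 11.6 kcal/mol at M06-2X/6-31G(d), 11.2 kcal/mol at PBE0-D3(BJ)/def2-SVP, 12.0 kcal/mol at ωB97X-D/6-311+G(d,p) and 12.0 kcal/mol at ωB97M-V/def2-TZVP.

We can also write each of those entries as a shift, measured from the method that produced the geometries. Taking the entries one at a time, set against B3LYP-D3(BJ)/def2-SVP, M06-2X/6-31G(d)//B3LYP-D3(BJ)/def2-SVP raises the barrier, counted from the reactant at its lowest located minimum, by 3.7 kcal/mol, both in electronic energy in the gas phase. Next on the board, set against B3LYP-D3(BJ)/def2-SVP, PBE0-D3(BJ)/def2-SVP//B3LYP-D3(BJ)/def2-SVP raises the barrier, counted from the reactant at its lowest located minimum, by 3.3 kcal/mol, both in electronic energy in the gas phase. The third line reads across in the same way: set against B3LYP-D3(BJ)/def2-SVP, ωB97X-D/6-311+G(d,p)//B3LYP-D3(BJ)/def2-SVP raises the barrier, counted from the reactant at its lowest located minimum, by 4.1 kcal/mol, both in electronic energy in the gas phase.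

That leaves the surroundings. What does a continuum around the molecule do to the height of this saddle point? Taking one solvent model, going from the gas phase to a conductor-like polarizable continuum model of acetonitrile at B3LYP-D3(BJ)/def2-SVP, in electronic energy, raises the barrier, counted from the reactant at its lowest located minimum, by 1.7 kcal/mol. With a second model for that solvent, going from the gas phase to the SMD (solvation model based on density) continuum model of acetonitrile at B3LYP-D3(BJ)/def2-SVP, in electronic energy, raises the barrier, counted from the reactant at its lowest located minimum, by 2.1 kcal/mol. For the other solvent on our board, going from the gas phase to a conductor-like polarizable continuum model of toluene at B3LYP-D3(BJ)/def2-SVP, in electronic energy, moves the barrier, counted from the reactant at its lowest located minimum, by 1.0 kcal/mol, which counts as about the same.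

Where does the step lead? At the other end of the path stand `CC1=NC=C[C@H](C(=O)N(C)C)C1` and `N#N`, and we still have to place that end in energy against the start. The step shows a reaction energy of -35.1 kcal/mol in electronic energy between the minima at the two ends of the path at B3LYP-D3(BJ)/def2-SVP in the gas phase. The calculation finds a reaction energy of -37.4 kcal/mol in electronic energy between the minima at the two ends of the path at ωB97M-V/def2-TZVP//B3LYP-D3(BJ)/def2-SVP in the gas phase.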